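Read the reactant `COC/[CH:9]=[CH:6]/[CH2:1][O:3][C:4]#[N:7]` as drawn. C1 is a methylene carbon bonded to O3, and O3 carries the cyano group made of C4 and N7. C1 is also joined to C6, which is doubly bonded to C9, and C9 bears a methoxymethyl group. In the product `COC[C@H:9]([CH:6]=[CH2:1])[N:7]=[C:4]=[O:3]` the nitrogen N7 sits on C9, and C9 has become a stereocentre.

Which bonds must change? N7-C9 forms and O3-C1 breaks. C1-C6 and O3-C4 rise to double bonds, while C6-C9 drops to a single bond and C4-N7 drops from a triple to a double bond. The reacting atoms C1, O3, C4, N7, C9 and C6 make up a ring of six atoms at the transition state.

What would one expect for the energies from the structures alone? The forecaster reasoned that the isocyanate end of the product should be much more stable than the cyanate end of the reactant. It reasoned that trading an internal alkene for a terminal one would take back some of that release. The forecaster thought that a step releasing so much energy should have an early transition state, and that its barrier should lie below that of an all-carbon analogue. The substituent on C9 was expected to make the attack on that carbon slightly harder.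

What is meant by the barrier? The convention comes before any value: barriers are counted from the reactant at its lowest located minimum; unless something else is named they are given in electronic energy, in the gas phase, at ωB97M-V/def2-TZVP//B3LYP-D3(BJ)/def2-SVP.

How high is the climb from one level to another? On the geometries optimised at B3LYP-D3(BJ)/def2-SVP, the saddle point's and those of the minima on both sides, the barrier in electronic energy above the reactant at its lowest located minimum in the gas phase comes to 14.8 kcal/mol at B3LYP-D3(BJ)/def2-SVP, 23.4 kcal/mol at M06-2X/6-31G(d), 16.1 kcal/mol at PBE0-D3(BJ)/def2-TZVP, 18.1 kcal/mol at ωB97X-D/6-311+G(d,p) and 18.9 kcal/mol at ωB97M-V/def2-TZVP.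

Where does each level stand against the level of the geometry? Set against B3LYP-D3(BJ)/def2-SVP, PBE0-D3(BJ)/def2-TZVP//B3LYP-D3(BJ)/def2-SVP raises the barrier, counted from the reactant at its lowest located minimum, by 1.2 kcal/mol, both in electronic energy in the gas phase. For the next functional, set against B3LYP-D3(BJ)/def2-SVP, ωB97X-D/6-311+G(d,p)//B3LYP-D3(BJ)/def2-SVP raises the barrier, counted from the reactant at its lowest located minimum, by 3.3 kcal/mol, both in electronic energy in the gas phase. Set against B3LYP-D3(BJ)/def2-SVP, M06-2X/6-31G(d)//B3LYP-D3(BJ)/def2-SVP raises the barrier, counted from the reactant at its lowest located minimum, by 8.6 kcal/mol, both in electronic energy in the gas phase.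

On the height of the saddle point, the blind forecast of 21.0 kcal/mol for the barrier in electronic energy above the reactant at its lowest located minimum at ωB97M-V/def2-TZVP//B3LYP-D3(BJ)/def2-SVP in the gas phase was 2.1 kcal/mol too high.

Across the whole step the calculation finds a reaction energy of -27.0 kcal/mol in electronic energy between the separate, relaxed molecules of the two sides at ωB97M-V/def2-TZVP//B3LYP-D3(BJ)/def2-SVP in the gas phase. The blind forecast of -24.0 kcal/mol for the reaction energy in electronic energy between the separate, relaxed molecules of the two sides at ωB97M-V/def2-TZVP//B3LYP-D3(BJ)/def2-SVP in the gas phase was 3.0 kcal/mol too high.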